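Bonds to be made and broken in `COC[CH2:6][OH:8].C[CH:4]=[O:5]>>COC[CH:6]=[O:8].C[CH2:4][OH:5]`: H6-C4 and H8-O5 are made, H6-C6 and O8-H8 are broken. The step drawn here, read from left to right, is an uncatalysed transfer of two hydrogens from an alcohol to a carbonyl group.

Note to self, the molecules. The alcohol is `COC[CH2:6][OH:8]`, a two-carbon chain with a methoxy group on one end and the hydroxyl group on the other. C6 is the carbon carrying the hydroxyl group: it bears O8, the neighbouring methylene carbon of the chain, H6 and one further hydrogen that stays in place through the step. O8 bears C6 and H8. The two hydrogens that move therefore sit on the two ends of one carbon-oxygen bond, C6-O8. The carbonyl partner is `C[CH:4]=[O:5]`, acetaldehyde. C4 bears a methyl group, one hydrogen and O5. C4-O5 is drawn as a double bond, and O5 carries nothing else. Both molecules are neutral and open-chain.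

Now the changes. H6 moves from carbon to carbon: H6-C6 breaks and H6-C4 forms. H8 moves from oxygen to oxygen: O8-H8 breaks and H8-O5 forms. That makes two bonds formed and two broken. C6-O8 rises to a double bond, and C4-O5 drops to a single bond. The methoxy group and the methyl group on C4 take no part in any of these changes.

New on the product side: `COC[CH:6]=[O:8]`, methoxyacetaldehyde, now has a carbonyl group at C6, which keeps one hydrogen. `C[CH2:4][OH:5]`, ethanol, now has a hydroxyl group at O5, and C4 has gained a second hydrogen.

The geometries come from B3LYP-D3(BJ)/def2-SVP; the barriers, electronic energies in the gas phase, count from the separated molecules. From B3LYP-D3(BJ)/def2-SVP to B3LYP-D3(BJ)/def2-TZVP this step's barrier goes from 22.2 kcal/mol to 26.7 kcal/mol: by +4.5 kcal/mol. Its class, 92 steps computed alike, has a median of +5.5 kcal/mol for that change, with eight of ten from +4.6 kcal/mol to +6.2 kcal/mol: this step lies under the lower end of that span. Add the class's median to a barrier at B3LYP-D3(BJ)/def2-SVP: in eight of ten or more of these steps the sum lay within 0.9 kcal/mol of the barrier at B3LYP-D3(BJ)/def2-TZVP; on a next step of the class allow for as much. For this step the sum is 27.7 kcal/mol and the barrier at B3LYP-D3(BJ)/def2-TZVP 26.7 kcal/mol: 1.0 kcal/mol apart, outside the allowance; taken as it is, the barrier at B3LYP-D3(BJ)/def2-SVP misses that at B3LYP-D3(BJ)/def2-TZVP by 4.5 kcal/mol; this step is one of the 92 steps counted.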